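`c1ccc(CC[C:7]#[CH:8])cc1.C[B:9](Cl)[Cl:3]`

Let me read the drawing. On the left I have an alkyne. C8 carries one hydrogen besides its triple bond to C7. C7 carries a chain of two methylene groups, and that chain ends in a phenyl ring. The other molecule is a boron compound: B9 carries a methyl group and two chlorines, and one of those chlorines is Cl3.

Here is the step as drawn: `c1ccc(CC[C:7]#[CH:8])cc1.C[B:9](Cl)[Cl:3]>>C[B:9](Cl)/[CH:8]=[C:7](/CCc1ccccc1)[Cl:3]`.

The step drawn here, read from left to right, is a haloboration of an alkyne, boron and the halogen adding to one side over four centres.

Now I compare the two sides. On the right, B9 is bonded to C8 and Cl3 is bonded to C7. B9 keeps its methyl group and its other chlorine. C8 keeps its hydrogen, and C7 keeps its chain. So C8-B9 forms, C7-Cl3 forms, and B9-Cl3 breaks. That is two bonds formed and one broken, over the four atoms C8, C7, B9 and Cl3. C8-C7 is drawn triple on the left and double on the right.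

The drawing ends there, and I need the path itself. I fix my terms now. Unless the sentence names something else, read every energy as electronic energy at B3LYP-D3(BJ)/def2-SVP in the gas phase and every barrier as measured from the complex of the two partners. Also, the bond orders are of Wiberg's kind, in the IAO basis and the charges are IAO charges.

I watch three bonds from here on: C8-B9, C7-Cl3 and B9-Cl3. 2% into the stretch of the path in which the bonds change, the electronic energy at B3LYP-D3(BJ)/def2-SVP in the gas phase stands at 5.0 kcal/mol above the complex of the two partners; C8-B9 is 2.42 Å long (bond order 0.13), C7-Cl3 is 3.09 Å long (0.00), B9-Cl3 is 1.79 Å long (1.11).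

Where does the transition state lie? The transition state lies at 35% of the stretch of the path in which the bonds change.

How high is that saddle point? The calculation gives a barrier that comes to 13.0 kcal/mol above the complex of the two partners, in electronic energy at B3LYP-D3(BJ)/def2-SVP in the gas phase. Beside it stands a barrier that comes to 15.4 kcal/mol above the complex of the two partners, in electronic energy at ωB97M-V/def2-TZVP//B3LYP-D3(BJ)/def2-SVP in the gas phase.

How far have the three bonds changed at that saddle point? The three forming and breaking bonds have made 42% of their change in bond order at the transition state, on average: by that measure (under 40% early, over 60% late) it is central; where it lies on the way, in per cent of the stretch, is another measure.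

Which of the two new bonds has come further there? At the transition state, C8-B9 is further along than C7-Cl3.

Do the three bonds change together, or one after the other? Along the path C8-B9 changes before C7-Cl3.

Now B9-Cl3, the bond that breaks. Along the path B9-Cl3 lags behind C8-B9, and along the path B9-Cl3 and C7-Cl3 change together.

I note the overall form of the path as well. The path has a single stage.

Next I look at Cl3 again, with its bonds to B9 and C7. 75% into the stretch of the path in which the bonds change, the electronic energy at B3LYP-D3(BJ)/def2-SVP in the gas phase stands at 9.3 kcal/mol below the complex of the two partners; C8-B9 is 1.57 Å long (bond order 0.97), C7-Cl3 is 1.80 Å long (0.95), B9-Cl3 is 2.68 Å long (0.11).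

The point at 75% of that stretch is not the path's end: its energy stands 6.0 kcal/mol above the minimum at the product end of the path. The step as a whole comes out with a -15.3 kcal/mol reaction energy between the minima at the two ends of the path, in electronic energy at B3LYP-D3(BJ)/def2-SVP in the gas phase.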